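Look at the reaction as it is drawn: `CO[B:8](OC)[CH2:6]/[CH:5]=[CH:4]/c1ccc(Br)cc1>>CO[B:8](OC)[C@H:4](c1ccc(Br)cc1)[CH:5]=[CH2:6]`. What sits on the atoms that react? At one end of a chain of three carbons you find boron, B8, carrying two methoxy groups; at the other end, on C4, you find a phenyl ring with bromine in the para position. The step drawn here, read from left to right, is a 1,3-borotropic shift of an allylboron compound.

What exactly is the reactant? It is a single molecule with no partner. B8 holds its two methoxy oxygens and the methylene carbon C6. C6 is joined to C5, and C5 is double-bonded to C4. C5 and C4 each carry one hydrogen, and the double bond is drawn trans, with C6 and the aryl ring on opposite sides of it.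

Which bonds change? Four of them, all among B8, C6, C5 and C4. B8-C4 forms. B8-C6 breaks. C6-C5 rises to a double bond. C5-C4 drops to a single bond. The two boron-oxygen bonds, the methoxy groups, the aryl ring and its bromine stand the same on both sides of the arrow.

And what do you have on the right? Nothing has been added and nothing has left, so the product is an isomer of the reactant. C4 is now a stereocentre, drawn with one definite configuration, and it bears boron, the aryl ring, one hydrogen and a vinyl group. C6 is now a terminal methylene end. How many bonds does boron have on each side? Three: two to oxygen and one to carbon.

Counted from the reactant at its lowest located minimum; in this class one molecule passes through the saddle point; all at B3LYP-D3(BJ)/def2-SVP, geometries and harmonic frequencies too, as an ideal gas at 298.15 K and 1 atm. A Gibbs free energy of activation adds to the electronic barrier the changes in zero-point energy, thermal enthalpy and, times minus the temperature, entropy. This reaction's barrier: 43.6 kcal/mol in electronic energy, 44.7 kcal/mol in free energy; the correction is +1.1 kcal/mol. By itself the entropy term is +2.9 kcal/mol: on one molecule's way to the saddle point, translation and nearly all rotation stay as they were. 131 reactions counted for the class: a median correction of +2.8 kcal/mol, four in five between +1.4 kcal/mol and +4.1 kcal/mol; here it lies under that range. A margin of 1.4 kcal/mol around the electronic barrier plus 2.8 kcal/mol took in at least four in five of these reactions: keep it for a further reaction. 43.6 kcal/mol plus 2.8 kcal/mol makes 46.4 kcal/mol; computed: 44.7 kcal/mol; the gap, 1.7 kcal/mol, lies outside the margin.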